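What happens to the bonds in the step `C1(C[N:4](C[C@@H](O)COc2cccc3c2cc[nH]3)C(C)(C)C)CCCC1.CNC(=O)[CH2:8][Cl:5]>>CNC(=O)[CH2:8][N@+:4](CC1CCCC1)(C[C@@H](O)COc1cccc2[nH]ccc12)C(C)(C)C.[Cl-:5]`, what does its transition state look like, and how high is its barrier?

In the substrate, N4 carries three carbon groups and no hydrogen: a tert-butyl group, a cyclopentylmethyl group, and a three-carbon chain that bears a hydroxyl group and runs through an ether oxygen to an indole ring. In the chloroacetamide, C8 carries Cl5, two hydrogens and the carbonyl carbon of the methylamide group. In the drawn product, N4 bears four different carbon groups and a positive formal charge, and chloride is a separate anion. The hydroxyl group, the ether oxygen and the indole ring keep all their bonds. N4-C8 forms and C8-Cl5 breaks. In kind, the step is a substitution of halide by a tertiary amine.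

The chloroacetamide has a C8-Cl5 distance of 1.79 Å at the path's start. How long are the two changing bonds at the saddle point? The computed structure shows N4-C8 measuring 2.04 Å and C8-Cl5 at 2.35 Å in the transition structure. The product has N4-C8 measuring 1.50 Å at the end of the path.

What are the bond orders of these two bonds at the saddle point? Here, the charges and the Wiberg bond orders stem from GFN2-xTB. The computation returns a bond order of 0.39 for N4-C8 in the transition state and a bond order of 0.46 for C8-Cl5.

Which partner gives electrons to the other? The substrate has given up charge at the transition state, and the chloroacetamide has taken up charge at the saddle point.

How high does the barrier lie? Energies and geometries come from OrbMol v2 (a neural network potential). In this answer, the measure is gas-phase free energy (298 K and 1 atm, Grimme's treatment of low modes), from the separated molecules, unless noted. For this step, the computed value is a barrier of 47.8 kcal/mol. The path started from one starting conformer. The potential was trained to match ωB97M-V in def2-TZVPD.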